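`CC(C)C[C:3]1=[C:4](C#N)[C@@H:5]2O[C@H:6]1[CH:1]=[CH:2]2`

Two groups mark this bicycle: an isobutyl group stands on C3 and a cyano group on C4, and these two carbons are joined by a double bond. C3 is bonded to C6 and C4 to C5, so each substituted carbon has one of the two bridgehead carbons as its neighbour. C5 and C6 each carry one hydrogen and share the ring oxygen, which bridges them. C5 is also bonded to C2, and C6 to C1. C1 and C2 each carry one hydrogen, bear no substituent, and are joined by the second double bond of the reactant. The oxygen bridges a six-membered carbocycle made of C1, C2, C3, C4, C5 and C6.

The reaction as drawn is `CC(C)C[C:3]1=[C:4](C#N)[C@@H:5]2O[C@H:6]1[CH:1]=[CH:2]2>>CC(C)C[c:3]1[c:4](C#N)[cH:5]o[cH:6]1.[CH:2]#[CH:1]`. The step drawn here, read from left to right, is a retro-Diels-Alder loss of an alkyne from a 7-oxanorbornadiene to a furan.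

Two bonds break, C5-C2 and C6-C1. C1 and C2 leave in the alkyne `[CH:2]#[CH:1]`, and C1-C2 rises to a triple bond. The other five ring atoms, C3, C4, C5, C6 and the oxygen, stay together in the furan `CC(C)C[c:3]1[cH:6]o[cH:5][c:4]1C#N`, which keeps the isobutyl group on C3 and the cyano group on C4. In that ring, drawn with alternating bonds, C5-C4 and C3-C6 gain double-bond character and C4-C3 drops to a single bond.

Barriers are counted from the minimum at the reactant end of the path; unless something else is named they are given in electronic energy, in the gas phase, at B3LYP-D3(BJ)/def2-SVP. By bond order is meant the Wiberg bond order in the IAO basis.

The atoms to look at are C5 and C2, and C6 and C1. At 49% of the stretch of the path in which the bonds change the electronic energy at B3LYP-D3(BJ)/def2-SVP in the gas phase is 38.2 kcal/mol above the minimum at the reactant end of the path, with C5-C2 at 2.06 Å (bond order 0.48), C6-C1 at 2.19 Å (0.41). Where does the transition state lie? The transition state lies at 54% of the stretch of the path in which the bonds change. How high is the barrier to it? The climb comes out as a barrier of 38.5 kcal/mol in electronic energy above the minimum at the reactant end of the path at B3LYP-D3(BJ)/def2-SVP in the gas phase. Beside it stands a barrier of 43.3 kcal/mol in electronic energy above the minimum at the reactant end of the path at ωB97M-V/def2-TZVP//B3LYP-D3(BJ)/def2-SVP in the gas phase. How far have the bond changes come there? Judged by how far the bond changes have come at the transition state, 61% on average (under 40% early, over 60% late), the transition state is late; the per cent of the stretch says where it lies on the way, which is another measure. The path has a single stage. Which lengths and bond orders do C5-C2 and C6-C1 reach towards the close of the stretch? At 96% of the stretch of the path in which the bonds change the electronic energy at B3LYP-D3(BJ)/def2-SVP in the gas phase is 24.5 kcal/mol above the minimum at the reactant end of the path, with C5-C2 at 2.55 Å (bond order 0.06), C6-C1 at 2.62 Å (0.06). At 96% of that stretch the path is not yet at its end: the energy there lies 9.8 kcal/mol above the minimum at the product end of the path. The step has a 14.7 kcal/mol reaction energy in electronic energy between the minima at the two ends of the path at B3LYP-D3(BJ)/def2-SVP in the gas phase.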